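`Oc1ccc([C:1](=[CH2:6])/[CH:8]=[CH:3]\[CH3:7])cc1`

A: Start with the bonds. H7-C7 breaks and H7-C6 forms: H7 leaves the methyl carbon C7 and ends on the methylene carbon C6. The starting molecule is `Oc1ccc([C:1](=[CH2:6])/[CH:8]=[CH:3]\[CH3:7])cc1`, the outcome `Oc1ccc(/[C:1]([CH3:6])=[CH:8]/[CH:3]=[CH2:7])cc1`.

B: And the carbon chain between C7 and C6?

A: It runs C7, C3, C8, C1, C6. C7-C3 rises to a double bond, C3-C8 drops to a single bond, C8-C1 rises to a double bond, C1-C6 drops to a single bond. The hydroxyphenyl ring stays on C1 on both sides, and its own bonds are drawn unchanged.

B: So C6 turns from a methylene end into a methyl group, and C7 does the reverse. How high is the saddle point of this hydrogen shift, and how does the number depend on the level that is asked?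

A: The convention comes before any energy: the level is B3LYP-D3(BJ)/def2-SVP in the gas phase and the energies are given in electronic energy, unless something else is named; a barrier is counted from the reactant at its lowest located minimum. The saddle point and the minima on both sides were optimised there; the other levels are single points on those structures.

B: Then the geometry's own level to begin with.

A: For the climb the calculation gives a barrier of 32.1 kcal/mol in electronic energy above the reactant at its lowest located minimum at B3LYP-D3(BJ)/def2-SVP in the gas phase.

B: Now the other hybrid with the same basis set.

A: There the saddle point stands at a barrier of 30.3 kcal/mol in electronic energy above the reactant at its lowest located minimum at PBE0-D3(BJ)/def2-SVP//B3LYP-D3(BJ)/def2-SVP in the gas phase.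

B: And the two range-separated levels?

A: One of them yields a barrier of 36.3 kcal/mol in electronic energy above the reactant at its lowest located minimum at ωB97M-V/def2-TZVP//B3LYP-D3(BJ)/def2-SVP in the gas phase. The other comes out with a barrier of 35.9 kcal/mol in electronic energy above the reactant at its lowest located minimum at ωB97X-D/def2-TZVP//B3LYP-D3(BJ)/def2-SVP in the gas phase.

B: What about the reaction energy?

A: At the geometry's own level the computed value is a reaction energy of -3.2 kcal/mol in electronic energy between the separate, relaxed molecules of the two sides at B3LYP-D3(BJ)/def2-SVP in the gas phase. The second level has a reaction energy of -3.2 kcal/mol in electronic energy between the separate, relaxed molecules of the two sides at PBE0-D3(BJ)/def2-SVP//B3LYP-D3(BJ)/def2-SVP in the gas phase. Next stands a reaction energy of -2.0 kcal/mol in electronic energy between the separate, relaxed molecules of the two sides at ωB97M-V/def2-TZVP//B3LYP-D3(BJ)/def2-SVP in the gas phase, and then a reaction energy of -2.2 kcal/mol in electronic energy between the separate, relaxed molecules of the two sides at ωB97X-D/def2-TZVP//B3LYP-D3(BJ)/def2-SVP in the gas phase.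

B: Which way does each barrier differ from that of the geometry's own level, and by how much? Same order, please.

A: Going from B3LYP-D3(BJ)/def2-SVP to PBE0-D3(BJ)/def2-SVP//B3LYP-D3(BJ)/def2-SVP, in electronic energy in the gas phase, lowers the barrier, counted from the reactant at its lowest located minimum, by 1.8 kcal/mol. Going from B3LYP-D3(BJ)/def2-SVP to ωB97M-V/def2-TZVP//B3LYP-D3(BJ)/def2-SVP, in electronic energy in the gas phase, raises the barrier, counted from the reactant at its lowest located minimum, by 4.2 kcal/mol. Going from B3LYP-D3(BJ)/def2-SVP to ωB97X-D/def2-TZVP//B3LYP-D3(BJ)/def2-SVP, in electronic energy in the gas phase, raises the barrier, counted from the reactant at its lowest located minimum, by 3.8 kcal/mol.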